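`C[C@@H:8]1[S:1][CH:6]=[C:4]1c1ccoc1>>C/[CH:8]=[C:4](\c1ccoc1)[CH:6]=[S:1]`

`C[C@H:8]1[S:1][CH:6]=[C:4]1c1ccco1>>C/[CH:8]=[C:4](\c1ccco1)[CH:6]=[S:1]`

As drawn, from left to right, either reaction is a four-electron ring opening of a 2H-thiete.

Both reactions start from the same kind of four-membered ring, which holds one sulfur and three carbons and has one carbon-carbon double bond. Sulfur S1 is bonded to C6 and C8, C6 is double-bonded to C4, and C4 is singly bonded to C8. C8 carries a methyl group and a hydrogen, and C6 carries a hydrogen. In both reactions S1-C8 breaks, and no new bond forms between atoms that were apart. S1-C6 rises to a double bond, C4-C8 rises to a double bond, and C6-C4 drops to a single bond. Each product is an open chain with sulfur at one end and the methyl group at the other. The group that changes is the furan ring on C4, the ring carbon next to C8, which is one end of the bond that breaks. In the 3-furyl member, C4 is joined to a furan carbon with no bond to the furan oxygen. In the 2-furyl member, C4 is joined to the furan carbon bonded directly to that oxygen.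

Either member's barrier starts from the reactant at its lowest located minimum; one set of geometries, from B3LYP-D3(BJ)/def2-SVP, serves both kinds of energy, and the harmonic frequencies come from there too; the level B3LYP-D3(BJ)/def2-SVP and the gas phase apply to every barrier here; at 1.0 kcal/mol or less a gap counts as too close to call; 298.15 K and 1 atm, ideal gas, are the conditions of the free energies. In electronic energy the calculation gives 22.7 kcal/mol for the 3-furyl member and 21.7 kcal/mol for the 2-furyl member; at 1.0 kcal/mol apart the two are too close to call. The 3-furyl member's barrier stands at 21.1 kcal/mol and the 2-furyl member's at 20.0 kcal/mol in free energy: the 2-furyl member has the lower barrier, by 1.1 kcal/mol. The change from electronic energy to free energy moves the 3-furyl member's barrier by -1.6 kcal/mol and the 2-furyl member's by -1.7 kcal/mol; the 2-furyl member's barrier less the 3-furyl member's makes a gap of -1.0 kcal/mol before the change and of -1.1 kcal/mol after, a move of 0.1 kcal/mol. For the 54 pairs counted in this class, which 45 reactions make up, the median size of a barrier's move is 0.9 kcal/mol, that of a gap's move 0.2 kcal/mol; 0.5 kcal/mol or less is the move of eight gaps in ten; where the gap is called in electronic energy, in 37 pairs, the order holds in free energy in 35, turns in none and is too close to call in 2; this pair is one of those counted. Should a further pair of this class come up, the gap in free energy is estimated as the gap in electronic energy, plus or minus 0.5 kcal/mol in eight cases of ten; a single barrier is another matter: its median move, 0.9 kcal/mol, is at least twice the gap's, 0.2 kcal/mol; what is counted is what the change of the kind of energy does to a pair's gap, not the error of the harmonic treatment. The gap of this pair moves by 0.1 kcal/mol, which lies within the 0.5 kcal/mol that covers eight cases of ten; in electronic energy the two are too close to call; in free energy the 2-furyl member has the lower barrier.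

How often such an estimate holds was counted on some computed cases of the class; for further cases it may hold less often.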